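Note to self, the groups at the reacting atoms in `C=[C:7]([C-:2]=[NH2+:1])/[C:9](O)=C\C>>C=[C:7]=[C:2](/[C:9](O)=C\C)[NH2:1]`: C7 carries a methylene end through a double bond, and C9 carries a hydroxyl group and a double bond to a carbon bearing a methyl group. The class of this step gathers steps that start from one molecule, drawn from a public data set and recomputed alike, in each of which, as here, a carbon-carbon bond forms, a carbon-carbon bond breaks, a carbon-carbon single bond becomes a double bond and a carbon-nitrogen double bond becomes a single bond. The class takes in which changing bonds share an atom and leaves out all else in a structure; in size the members go up to 10 non-hydrogen atoms. The reactant is an open chain in which C7 is bonded to both C2 and C9. C2 has a negative formal charge, bears no hydrogen and is double-bonded to N1. N1 has two hydrogens and a positive formal charge, so the two opposite charges sit on neighbouring atoms of a neutral molecule. C9 is the carbon that changes partners, and it carries its hydroxyl group and its methyl-bearing double bond along. The new C9-C2 bond forms and C9-C7 breaks. C2-N1 drops to a single bond, and C2-C7 rises to a double bond. At the saddle point C2, C7 and C9 form a three-membered ring, and N1 lies outside it. The product is a neutral allene: C7 now has double bonds to its methylene end and to C2, and C2 bears an amino group built on N1 and the new bond to C9. Gas phase, electronic energies, barriers from the minimum at the reactant end of the path; the geometries come from B3LYP-D3(BJ)/def2-SVP. 34.4 kcal/mol at B3LYP-D3(BJ)/def2-SVP, 36.4 kcal/mol at ωB97M-V/def2-TZVP: this step's barrier moves by +2.0 kcal/mol between the two. Among the 137 steps of its class computed alike the median move is +3.5 kcal/mol; between +1.8 kcal/mol and +5.4 kcal/mol lie eight of ten: this step lies inside that span. For a next step of this class computed alike, add the class's median to its barrier at B3LYP-D3(BJ)/def2-SVP and allow 1.9 kcal/mol either way for the barrier at ωB97M-V/def2-TZVP: eight of ten or more of the counted steps lay inside. Taken as it is, this step's barrier at B3LYP-D3(BJ)/def2-SVP misses the one at ωB97M-V/def2-TZVP by 2.0 kcal/mol; once the median is added the distance is 1.5 kcal/mol (the sum: 37.9 kcal/mol): within the allowance. This step is itself among the 137 steps counted.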